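Which bonds change in the step `CN(C)C(=O)[CH:3]=[N+:6]=[N-:8].C[C:4]1=[CH:5]C1>>CN(C)C(=O)[C@H:3]1[N:6]=[N:8][C@@H:5]2C[C@:4]12C`, and what correction belongs on its barrier?

The diazo molecule `CN(C)C(=O)[CH:3]=[N+:6]=[N-:8]` ends in a chain of three atoms: C3, N6 and N8. C3 bears one hydrogen atom and a dimethylamide group, attached through its carbonyl carbon. N6, in the middle of the chain, carries the formal positive charge, and N8, at its open end, carries the formal negative charge. The partner `C[C:4]1=[CH:5]C1` is a methylcyclopropene. Its atoms C4 and C5 are joined by the double bond of a three-membered ring, and the third ring member is an unlabelled methylene carbon bonded to both. C4 bears the methyl group and C5 bears one hydrogen atom.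

The step drawn here, read from left to right, is a 1,3-dipolar cycloaddition of a diazo compound to an alkene.

The reacting atoms of the diazo molecule are C3 and N8 at the two ends of the chain, with N6 between them, and those of the ring are C4 and C5. Two bonds form, and neither partner loses a bond outright: C3 joins C4 in the new bond C3-C4, and N8 joins C5 in the new bond N8-C5. C3-N6 drops to a single bond, and C4-C5 drops to a single bond. N6-N8 is drawn as a double bond on both sides of the arrow, and the formal charges on N6 and N8 are absent from the product.

The product `CN(C)C(=O)[C@H:3]1[N:6]=[N:8][C@@H:5]2C[C@:4]12C` holds a new five-membered ring of C3, N6, N8, C5 and C4, fused at C4 and C5 to the three-membered ring. C3, C4 and C5 are drawn as stereocentres.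

In this class two molecules meet at the saddle point; level, geometries and harmonic frequencies: B3LYP-D3(BJ)/def2-SVP, gas phase; both barriers count from the separated molecules.

Zero-point energy is what a molecule's vibrations keep at absolute zero; a barrier takes in its change from starting point to saddle point.

In electronic energy 10.7 kcal/mol, with zero-point energy 12.3 kcal/mol: this reaction's correction comes to +1.6 kcal/mol.

641 reactions counted for the class: a median correction of +1.6 kcal/mol, four in five between +1.2 kcal/mol and +2.0 kcal/mol.

What to try on a further reaction of the class: add 1.6 kcal/mol, allow a margin of 0.4 kcal/mol; at least four cases in five stayed inside that.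

Here: 10.7 kcal/mol plus 1.6 kcal/mol makes 12.3 kcal/mol, against 12.3 kcal/mol computed: 0.0 kcal/mol apart, inside the margin.

How often such an estimate holds was counted on some computed cases of the class; for further cases it may hold less often.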